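In `COC(OC)[S@@:9](=[O:2])[S:3][CH3:1]>>COC(OC)[S:9][OH:2].[S:3]=[CH2:1]`, the bond H1-O2 has to form, and the bonds H1-C1 and S3-S9 have to break. The hydrogen H1 starts on the methyl carbon C1 and ends on O2, the oxygen on S9. On the drawn structures, C1-S3 rises to a double bond and S9-O2 drops to a single bond. S9 stays on the carbon with the two methoxy groups and goes off in the sulfenic acid `COC(OC)SO`, while C1 and S3 remain joined in the thiocarbonyl compound `C=S`. As drawn, from left to right, this step is a syn elimination of a thiosulfinate over five centres, giving a thiocarbonyl compound and a sulfenic acid.

What do the reacting atoms make at the saddle point? They form a ring of five atoms: H1, C1, S3, S9 and O2.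

Where do the structures come from? The saddle point and the minima on both sides were optimised at B3LYP-D3(BJ)/def2-SVP in the gas phase. Each other level here is a single point on those structures: B3LYP-D3(BJ)/def2-TZVP, M06-2X/def2-TZVP, PBE0-D3(BJ)/def2-TZVP and ωB97X-D/def2-TZVP.

How high is the barrier at the level of the optimisation? What does each other level give for this saddle point, and what does each give for the reaction energy? By how much does each barrier differ from the one at the optimisation's own level?

Unless something else is named, barriers are counted from the reactant at its lowest located minimum and given in electronic energy, in the gas phase, at B3LYP-D3(BJ)/def2-SVP. The step then has a barrier of 17.1 kcal/mol in electronic energy above the reactant at its lowest located minimum at B3LYP-D3(BJ)/def2-SVP in the gas phase.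

The first single point changes the basis set alone, and there the step has a barrier of 25.3 kcal/mol in electronic energy above the reactant at its lowest located minimum at B3LYP-D3(BJ)/def2-TZVP//B3LYP-D3(BJ)/def2-SVP in the gas phase. The three remaining levels share that basis set, and each has a functional of its own. Next in line, the saddle point stands at a barrier of 26.1 kcal/mol in electronic energy above the reactant at its lowest located minimum at M06-2X/def2-TZVP//B3LYP-D3(BJ)/def2-SVP in the gas phase. The third single point gives a barrier of 25.6 kcal/mol in electronic energy above the reactant at its lowest located minimum at PBE0-D3(BJ)/def2-TZVP//B3LYP-D3(BJ)/def2-SVP in the gas phase. The calculation closes the series with a barrier of 28.9 kcal/mol in electronic energy above the reactant at its lowest located minimum at ωB97X-D/def2-TZVP//B3LYP-D3(BJ)/def2-SVP in the gas phase.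

Now the two sides of the reaction, each taken as separate molecules. The step shows a reaction energy that comes to 19.6 kcal/mol in electronic energy between the separate, relaxed molecules of the two sides at B3LYP-D3(BJ)/def2-SVP in the gas phase. With the basis set changed, it shows a reaction energy that comes to 27.0 kcal/mol in electronic energy between the separate, relaxed molecules of the two sides at B3LYP-D3(BJ)/def2-TZVP//B3LYP-D3(BJ)/def2-SVP in the gas phase. The next two single points give a reaction energy that comes to 21.9 kcal/mol in electronic energy between the separate, relaxed molecules of the two sides at M06-2X/def2-TZVP//B3LYP-D3(BJ)/def2-SVP in the gas phase and a reaction energy that comes to 30.5 kcal/mol in electronic energy between the separate, relaxed molecules of the two sides at PBE0-D3(BJ)/def2-TZVP//B3LYP-D3(BJ)/def2-SVP in the gas phase. The series closes with a reaction energy that comes to 24.7 kcal/mol in electronic energy between the separate, relaxed molecules of the two sides at ωB97X-D/def2-TZVP//B3LYP-D3(BJ)/def2-SVP in the gas phase.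

How far does each barrier stand from the one at the optimisation's own level? In the same order as before, going from B3LYP-D3(BJ)/def2-SVP to B3LYP-D3(BJ)/def2-TZVP//B3LYP-D3(BJ)/def2-SVP, in electronic energy in the gas phase, raises the barrier, counted from the reactant at its lowest located minimum, by 8.2 kcal/mol. Next, going from B3LYP-D3(BJ)/def2-SVP to M06-2X/def2-TZVP//B3LYP-D3(BJ)/def2-SVP, in electronic energy in the gas phase, raises the barrier, counted from the reactant at its lowest located minimum, by 9.0 kcal/mol. For the third single point, going from B3LYP-D3(BJ)/def2-SVP to PBE0-D3(BJ)/def2-TZVP//B3LYP-D3(BJ)/def2-SVP, in electronic energy in the gas phase, raises the barrier, counted from the reactant at its lowest located minimum, by 8.5 kcal/mol. Finally, going from B3LYP-D3(BJ)/def2-SVP to ωB97X-D/def2-TZVP//B3LYP-D3(BJ)/def2-SVP, in electronic energy in the gas phase, raises the barrier, counted from the reactant at its lowest located minimum, by 11.8 kcal/mol.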